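I begin with what the forecaster had in hand. It had the two reactants, `C=[CH:2]C` and `[H]/N=[CH:9]/[O:5]C`. It had the two products, `C[OH:5]` and `[H]/N=[CH:9]/[C:2](=C)C`. It knew which four bonds change. It had no number from any calculation, no geometry and no energy.

I read the structures myself. C2 is the inner alkene carbon of the first reactant. It bears a methyl group and H2. C9 is the imine carbon of the second reactant, and the methoxy oxygen O5 is bonded to it. In the products C2 is bonded to C9, and the former H2 is bonded to O5. C9-C2 forms. O5-H2 forms. C2-H2 breaks. C9-O5 breaks. The four reacting atoms close a ring of four atoms at the transition state.

Now the forecaster's reasoning. The forecaster reasoned that nothing helps this exchange: no catalyst, no charge, no polar medium. It expected a four-membered cyclic arrangement to be electronically unfavourable. The forecaster thought the vinylic hydrogen is strongly bound and not acidic. It therefore expected a very high barrier, placed inside the range that it thought usual for four-centre losses or additions of an alcohol. Some relief should come, the forecaster argued, from the alkene attacking C9. It also thought the departing methoxy group could act as a base towards H2.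

On geometry, the forecaster pictured the new carbon-carbon bond as largely made. It expected H2 to be in flight between C2 and O5, with C2-H2 clearly stretched but not fully broken. The forecaster expected the energy balance of the two sides to be close to even. It reasoned that all four bonds would be partly changed, so it guessed a central transition state.

I turn to the calculation.

The saddle point and the energies are the RGD1 data set's: electronic energies at B3LYP-D3/TZVP in the gas phase, each side as the set optimised it, each molecule on its own. The set assigned the saddle point to this reaction with a trained classifier and reports no path followed from it at a DFT level. Bond orders (Wiberg, IAO basis) and IAO charges are ours, at B3LYP-D3(BJ)/def2-SVP on the set's geometries.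

I take the carbon-carbon contact as my opening question. The optimised saddle point has a C9-C2 distance of 1.96 Å at the transition state. On this length, the forecast of 1.65 Å for C9-C2 was 0.31 Å too short.

Next, the bond that gives up the hydrogen. I find a C2-H2 distance of 1.40 Å. The forecast of 1.35 Å for C2-H2 was 0.05 Å too short, which counts as a hit.

The other two lengths complete the ring. The geometry shows an O5-H2 distance of 1.20 Å and a C9-O5 distance of 1.71 Å.

Lengths are one measure. Bond orders are another. For the two forming bonds, the bond order of C9-C2 at the transition state, 0.46, and that of O5-H2, 0.42, are about the same. For the two breaking bonds, the bond order of C2-H2 at the transition state, 0.36, is smaller than that of C9-O5, 0.58.

How far has each bond come? On the carbon-carbon bond and the bond from carbon to hydrogen: C9-C2 has made 43% of its change in bond order at the transition state, and C2-H2 has made 62% of its change in bond order. C2-H2 is further along than C9-C2 at the transition state. For the two bonds at oxygen, O5-H2 and C9-O5 are about equally far along at the transition state. On average the four forming and breaking bonds stand at 50% of their change in bond order at the transition state. I also note a synchronicity of 0.92 at the transition state.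

That brings me to the look of the transition state. The blind forecast that the transition state would be central holds: this is a central transition state.

Now the energies. I set the two sides against each other and get a 0.9 kcal/mol reaction energy. For the way back there is a reverse barrier above the separate products that comes to 78.4 kcal/mol. In the forward direction the calculation gives a barrier of 79.3 kcal/mol above the separate reactants. Against that number, the blind forecast of 80.0 kcal/mol for the barrier was 0.7 kcal/mol too high, which counts as a hit.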